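`[CH:5]#[N+:1][S-:9].CS(=O)(=O)[C:2]#[N:4]`

The cyano carbon C2 of `CS(=O)(=O)[C:2]#[N:4]` carries a methylsulfonyl group, and its partner `[CH:5]#[N+:1][S-:9]` has one hydrogen on C5 and a terminal sulfur S9, with a formal positive charge on N1 and a formal negative charge on S9. The reaction as drawn is `[CH:5]#[N+:1][S-:9].CS(=O)(=O)[C:2]#[N:4]>>CS(=O)(=O)[c:2]1[s:9][n:1][cH:5][n:4]1`. The step drawn here, read from left to right, is a 1,3-dipolar cycloaddition of a nitrile sulfide to a cyano group. Two molecules stand on the left and one stands on the right: `CS(=O)(=O)[c:2]1[n:4][cH:5][n:1][s:9]1`, with a five-membered ring and no formal charges. Two bonds are new on the product side. C5-N4 forms between the hydrogen-bearing carbon of the nitrile sulfide and the cyano nitrogen, and S9-C2 forms between the sulfur and the cyano carbon. No bond is gone outright. C5-N1 and N4-C2 are triple bonds on the left, and in a drawing with localised bonds each stands as a double bond in the ring on the right. Each reaction energy is the difference between the separate, relaxed molecules of the two sides: what the product side has, less what the reactant side has; energies, geometries and harmonic frequencies alike come from B3LYP-D3(BJ)/def2-SVP, gas phase; the class is one in which two molecules become one; each species counts as an ideal gas at 1 atm, 298.15 K. In electronic energy the reaction energy is -64.4 kcal/mol, in free energy -47.8 kcal/mol: this step's correction comes to +16.6 kcal/mol. +13.3 kcal/mol is the entropy term by itself: two freely moving molecules have become one, which trades translation and rotation for vibration; the rest of the correction, +3.3 kcal/mol, is zero-point energy and thermal enthalpy. For the 22,021 computed steps of whatever class in which two molecules become one, the largest with 28 non-hydrogen atoms, the middle one of the corrections is +18.1 kcal/mol; four in five stay between +16.1 kcal/mol and +19.7 kcal/mol; for a similar step of a class not counted here: add 18.1 kcal/mol to its electronic reaction energy; margin 2.0 kcal/mol. The margin is too narrow for some kinds of joining, though, whose correction is only about 15 kcal/mol. In this class by itself 61 steps are counted: a median correction of +17.4 kcal/mol, with four in five from +16.4 kcal/mol to +18.3 kcal/mol; this step's own correction lies inside that range. The reaction energy in free energy of a further step of this class is estimated by its electronic reaction energy plus 17.4 kcal/mol, the margin being 1.0 kcal/mol, as far as that range reaches from the median; the two margins come from how far the corrections scatter; the error of the level itself is in neither. This step by the coarser rule: -46.3 kcal/mol, against -47.8 kcal/mol from the calculation, a gap of 1.5 kcal/mol, inside that rule's margin of 2.0 kcal/mol. The class's rule on this step: -64.4 kcal/mol plus 17.4 kcal/mol gives -47.0 kcal/mol, 0.8 kcal/mol from the computed -47.8 kcal/mol, inside the class's margin of 1.0 kcal/mol; here the class's rule comes nearer.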